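Question: how does the acyl ketenimine `CC(=O)C(C)=C=N` close to the four-membered ring `[H]/N=C1\OC(C)=C1C`, where on the path does the transition state lie, and how high is the barrier?

Start from the drawn structures, `C[C:1](=[O:3])[C:9](C)=[C:7]=N>>[H]/N=[C:7]1\[O:3][C:1](C)=[C:9]1C`. C1 is a ketone carbon: it carries a methyl group, the oxygen O3 and the neighbour C9. C9 carries a second methyl group and is joined to C7. C7 is the middle carbon of the cumulated unit and also holds the nitrogen with its hydrogen. The chain O3, C1, C9, C7 has four atoms, so joining its two ends gives a ring of four atoms. One bond is new: C7-O3 forms. Along the chain the drawn bonds shift by one place. C1-O3 drops to a single bond. C1-C9 rises to a double bond. C9-C7 drops to a single bond. The double bond from C7 to nitrogen stays and ends up outside the ring.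

What would one expect without a calculation? The forecaster reasoned that a small ring with trigonal carbons and a double bond outside it should be costly to make. It thought that the open chain would give up the conjugation between its ketone and its cumulated unit. The forecaster held that the pull of the middle carbon on the oxygen should offset some of this cost, and it guessed the barrier on that balance. The forecaster assumed that the product would lie above the reactant, so it expected a late transition state with the new bond already short. The forecaster argued that a single bond-forming motion would carry the whole change, so it expected no intermediate and a path in one stage.

Now follow the path from the reactant end. Two conventions are needed here: the level is B3LYP-D3(BJ)/def2-SVP in the gas phase and the energies are given in electronic energy, unless something else is named; a barrier is counted from the minimum at the reactant end of the path. Also, the bond orders are of Wiberg's kind, in the IAO basis and the charges are IAO charges. The thing to watch on the way up is the gap between O3 and C7, and the calculation gives this point on the climb: at 24% of the stretch of the path in which the bonds change the electronic energy at B3LYP-D3(BJ)/def2-SVP in the gas phase is 20.7 kcal/mol above the minimum at the reactant end of the path, with C7-O3 at 2.11 Å (bond order 0.23). The top of the path is the next thing to locate, and the calculation gives a barrier of 22.5 kcal/mol in electronic energy above the minimum at the reactant end of the path at B3LYP-D3(BJ)/def2-SVP in the gas phase. A second level on the same geometries gives a barrier of 22.7 kcal/mol in electronic energy above the minimum at the reactant end of the path at ωB97M-V/def2-TZVP//B3LYP-D3(BJ)/def2-SVP in the gas phase. On the height, the blind forecast of 32.0 kcal/mol for the barrier in electronic energy above the minimum at the reactant end of the path at B3LYP-D3(BJ)/def2-SVP in the gas phase came out 9.5 kcal/mol too high. On the place of the top, the transition state comes at 45% of the stretch of the path in which the bonds change. On its character, the blind forecast that the transition state would be late does not hold: judged by how far the bond changes have come, the transition state is central. Past the top, look again at the same oxygen-carbon contact close to the product end of the stretch, where the calculation shows that at 97% of the stretch of the path in which the bonds change the electronic energy at B3LYP-D3(BJ)/def2-SVP in the gas phase is 14.8 kcal/mol above the minimum at the reactant end of the path, with C7-O3 at 1.50 Å (bond order 0.84). On the shape of the whole path, the blind forecast that the path would run in one stage holds: the path has a single stage.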